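`COC(=O)[C:1]#[N+:5][O-:3].C/[CH:6]=[N:9]/c1ccccc1`

Notes on this one, for later. On the left, C1 carries the ester group and is triple-bonded to N5, and N5 carries O3; N5 has a formal plus charge and O3 a formal minus. In the other molecule, C6 carries a methyl group and a hydrogen and is double-bonded to N9, and N9 carries the phenyl group. The step as drawn: `COC(=O)[C:1]#[N+:5][O-:3].C/[CH:6]=[N:9]/c1ccccc1>>COC(=O)[C:1]1=[N:5][O:3][C@H:6](C)[N:9]1c1ccccc1`

The step drawn here, read from left to right, is a 1,3-dipolar cycloaddition of a nitrile oxide to an imine.

Two bonds form, C1-N9 and O3-C6. In the product, C1, N5, O3, C6 and N9 make up a five-membered ring, with the ester group on C1, the methyl group on C6 and the phenyl group on N9. N9-C6 drops to a single bond, and C1-N5 is drawn triple on the left and double on the right. At the saddle point, the reacting atoms form a ring of five atoms.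

The saddle point and the minima on both sides were optimised at B3LYP-D3(BJ)/def2-SVP; every other level here is a single point on those geometries. How high is the barrier at each level? How far apart do the levels put it? And what becomes of the reaction energy?

One convention before any number: energies are given in electronic energy at B3LYP-D3(BJ)/def2-SVP in the gas phase and a barrier is counted from the separated molecules, unless something else is named.

Shifts go first in these notes, taking one functional and then the other, one basis set after another. Beginning with a change of basis set, in the calculation from B3LYP-D3(BJ)/def2-SVP to B3LYP-D3(BJ)/6-31G(d)//B3LYP-D3(BJ)/def2-SVP the barrier, counted from the separated molecules, moves by 0.9 kcal/mol: the two values count as about the same; both barriers are in electronic energy in the gas phase. A second change of basis set is the next case: from B3LYP-D3(BJ)/def2-SVP to B3LYP-D3(BJ)/def2-TZVP//B3LYP-D3(BJ)/def2-SVP the barrier, counted from the separated molecules, rises by 3.8 kcal/mol; both barriers are in electronic energy in the gas phase. Now a change of functional, with the basis set kept: from B3LYP-D3(BJ)/def2-SVP to ωB97X-D/def2-SVP//B3LYP-D3(BJ)/def2-SVP the barrier, counted from the separated molecules, rises by 3.3 kcal/mol; both barriers are in electronic energy in the gas phase. The final case changes functional and basis set at once: from B3LYP-D3(BJ)/def2-SVP to ωB97X-D/6-311+G(d,p)//B3LYP-D3(BJ)/def2-SVP the barrier, counted from the separated molecules, rises by 4.8 kcal/mol; both barriers are in electronic energy in the gas phase.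

Now the barriers themselves, in that order. The computed list opens with a barrier that comes to 3.3 kcal/mol above the separated molecules, in electronic energy at B3LYP-D3(BJ)/def2-SVP in the gas phase. Next comes a barrier that comes to 2.4 kcal/mol above the separated molecules, in electronic energy at B3LYP-D3(BJ)/6-31G(d)//B3LYP-D3(BJ)/def2-SVP in the gas phase. Then there is a barrier that comes to 7.1 kcal/mol above the separated molecules, in electronic energy at B3LYP-D3(BJ)/def2-TZVP//B3LYP-D3(BJ)/def2-SVP in the gas phase. The change of functional alone gives a barrier that comes to 6.6 kcal/mol above the separated molecules, in electronic energy at ωB97X-D/def2-SVP//B3LYP-D3(BJ)/def2-SVP in the gas phase. The remaining single point shows a barrier that comes to 8.1 kcal/mol above the separated molecules, in electronic energy at ωB97X-D/6-311+G(d,p)//B3LYP-D3(BJ)/def2-SVP in the gas phase.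

Now the reaction energies, in the same order. The calculation starts with a reaction energy that comes to -39.5 kcal/mol between the separate, relaxed molecules of the two sides, in electronic energy at B3LYP-D3(BJ)/def2-SVP in the gas phase. Next comes a reaction energy that comes to -41.3 kcal/mol between the separate, relaxed molecules of the two sides, in electronic energy at B3LYP-D3(BJ)/6-31G(d)//B3LYP-D3(BJ)/def2-SVP in the gas phase. Then there is a reaction energy that comes to -33.9 kcal/mol between the separate, relaxed molecules of the two sides, in electronic energy at B3LYP-D3(BJ)/def2-TZVP//B3LYP-D3(BJ)/def2-SVP in the gas phase. The change of functional alone gives a reaction energy that comes to -46.0 kcal/mol between the separate, relaxed molecules of the two sides, in electronic energy at ωB97X-D/def2-SVP//B3LYP-D3(BJ)/def2-SVP in the gas phase. The remaining single point shows a reaction energy that comes to -41.8 kcal/mol between the separate, relaxed molecules of the two sides, in electronic energy at ωB97X-D/6-311+G(d,p)//B3LYP-D3(BJ)/def2-SVP in the gas phase.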